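The reactant is a cyclopropane with an aldehyde on one ring carbon and an amine on the next: `C[C@@:1]1([CH:4]=O)C[C@H:5]1N>>C[C:1]1=[C:5](N)C1.O=[CH2:4]`. A class here gathers steps in which the same bonds change; in this step a carbon-hydrogen bond forms, a carbon-carbon bond breaks, a carbon-hydrogen bond breaks and a carbon-carbon single bond becomes a double bond; its fellow members are steps that start from one molecule, from two public data sets, recomputed here. The sorting looks at the changing bonds and at which of them share an atom, at nothing beyond in the molecule; the members hold up to 10 non-hydrogen atoms. C1 is the ring carbon that carries the methyl group and the formyl group, whose carbon is C4. C5, its neighbour in the ring, carries the amino group and one hydrogen, H5. The third ring member is an unlabelled methylene carbon bonded to both C1 and C5. C4 bears its own hydrogen and a double bond to oxygen. H5 and C4 stand on neighbouring ring carbons. No atom carries a formal charge as drawn. In this step H5 moves from C5 to C4: C5-H5 breaks and C4-H5 forms. C1-C4 breaks too, which takes the formyl carbon off the ring. C1-C5 rises to a double bond. At the saddle point the reacting atoms C1, C4, H5 and C5 form a ring of four atoms. Two molecules come out of one: the cyclopropene `C[C:1]1=[C:5](N)C1`, with C1 bearing the methyl group and C5 the amino group on that double bond, and formaldehyde `[CH2:4]=O`, with H5 as the new hydrogen on C4. Electronic energies in the gas phase, barriers from the minimum at the reactant end of the path; both levels on geometries from B3LYP-D3(BJ)/def2-SVP. -0.1 kcal/mol: by so much this step's barrier moves from M06-2X/def2-TZVP, 78.2 kcal/mol, to ωB97M-V/def2-TZVP, 78.1 kcal/mol. Its class, 309 steps computed alike, has a median of +0.2 kcal/mol for that change, with eight of ten from -1.6 kcal/mol to +1.3 kcal/mol: this step lies inside that span. A small median move, +0.2 kcal/mol: the allowance is what to mind; for a next step of this class computed alike, add the class's median to its barrier at M06-2X/def2-TZVP and allow 1.8 kcal/mol either way for the barrier at ωB97M-V/def2-TZVP: it held in eight of ten or more of these steps. Taken as it is, this step's barrier at M06-2X/def2-TZVP misses the one at ωB97M-V/def2-TZVP by 0.1 kcal/mol; with the median added it reads 78.4 kcal/mol and misses by 0.3 kcal/mol: within the allowance; here the barrier at M06-2X/def2-TZVP taken as it is lies nearer than the sum. This step is one of the 309 steps counted.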